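How high is the barrier for the step in front of you? Look at it as drawn: `O(C)c1c(OC)c(cc(C(C(=O)c2[c:2]c(OC[CH:3]=[CH2:7])c(cc2)OC)=O)c1)OC>>c1(cc(cc(OC)c1OC)C(=O)C(c1ccc(OC)c2[c:2]1[CH2:7][CH:3]CO2)=O)OC`. What happens here is an attack of an aryl radical on an allyl group that makes a six-membered ring.

What do you see at the reacting atoms? In the reactant, C2 is the ring carbon that bears the radical centre. On one side of C2 stands the ring carbon that carries the two adjacent carbonyl groups, and on the other stands the ring carbon that carries the oxygen of the allyl ether. In the allyl group, C3 is the inner alkene carbon and C7 is the terminal methylene carbon.

Which bonds have to change? One bond forms: C7-C2 closes the new ring. C7-C3 drops to a single bond, and in the product the radical centre sits on C3. What do the two carbonyl groups beside C2 do for this step? The drawing gives you their place and nothing else, so leave that question open and turn to the geometry.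

How long are the two bonds in the transition state? The calculation returns C7-C2 measuring 2.36 Å in the transition state and a C7-C3 distance of 1.34 Å at the saddle. Now the outer pictures. You have C7-C3 measuring 1.32 Å at the reactant end. Beside it stand a C7-C3 distance of 1.48 Å at the product end of the path and a C7-C2 distance of 1.51 Å at the product end.

Now to the energies: values are gas-phase free energy (low modes after Grimme, at 298 K and 1 atm), measured from the minimum at the start of the path. Energies and coordinates were produced by a neural network potential named OrbMol v2. So how high is the climb to this transition state? This step has a 6.5 kcal/mol barrier. And where does the step finish? You come out with a -36.9 kcal/mol reaction energy, from start to end of the path. The path was traced from one initial conformer. The potential mimics ωB97M-V/def2-TZVPD.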